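`C[C@:7]12C[C@H](C3CC3)[C@H:4]([CH:5]=[N:1]1)[N:8]=[N:3]2>>C[C:7]1=[N:1][CH:5]=[CH:4][C@@H](C2CC2)C1.[N:8]#[N:3]`

`CCS[C@H]1C[C@@:7]2(C)[N:1]=[CH:5][C@@H:4]1[N:8]=[N:3]2>>CCS[C@H]1C[C:7](C)=[N:1][CH:5]=[CH:4]1.[N:8]#[N:3]`

The two reactions shown share their class: either one, taken from left to right as drawn, is a retro-Diels-Alder loss of dinitrogen from the bridged adduct of an azine and an alkene or allene.

The single change between the two structures is one group: the cyclopropyl member carries a cyclopropyl group where the ethylthio member carries an ethylthio group, bound through its sulfur. On the left-hand side of each reaction stands one bridged bicyclic molecule, in which three two-atom bridges join the bridgehead carbons C7 and C4: one holds N1 and C5, one holds N3 and N8, and one holds two unlabelled ring carbons. On the right-hand side stand two molecules: a six-membered ring with one nitrogen in it, and dinitrogen. In both reactions C7-N3 breaks and N8-C4 breaks, which separates N3 and N8 from the ring as the dinitrogen molecule. N3-N8 rises to a triple bond. C7-N1 rises to a double bond and C4-C5 rises to a double bond, while C5-N1 drops to a single bond. The changed group stands on the unlabelled ring carbon bonded to C4, next to an atom whose bonds change, on the left-hand side and on the right-hand side alike. A ring methylene carbon lies between that carbon and C7, on both sides.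

Reaction energies are ranked with their signs, the more negative being the lower, and not ranked at 1.0 kcal/mol or less apart; the structures of reactants and products were optimised once, in the gas phase, and both media use them; either member's reaction energy is a difference between the separate, relaxed molecules of the two sides: right-hand side less left-hand side; only the medium changes; the reaction energies stay electronic and at B3LYP-D3(BJ)/def2-SVP.

In the gas phase the reaction energy of the cyclopropyl member is -31.5 kcal/mol and that of the ethylthio member -34.0 kcal/mol: a difference of 2.5 kcal/mol, and the ethylthio member lies lower.

The cyclopropyl member has a reaction energy of -30.0 kcal/mol in a conductor-like polarizable continuum model of toluene, the ethylthio member one of -32.5 kcal/mol; the ethylthio member's reaction energy is the lower of the two, by 2.5 kcal/mol.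

On paper, the ethylthio member's reaction forwards and the cyclopropyl member's backwards add up to an exchange, whose energy is the ethylthio member's reaction energy less the cyclopropyl member's.

As the medium changes, the cyclopropyl member's reaction energy shifts by +1.5 kcal/mol, the ethylthio member's by +1.5 kcal/mol: the difference stays at -2.5 kcal/mol, the same to the tenth.

For this class the count runs over 416 pairs, which draw on 385 reactions: one reaction energy shifts by 1.3 kcal/mol and a pair's difference by 0.2 kcal/mol (median sizes); in eight pairs out of ten the difference changes by 0.4 kcal/mol at most; of 191 pairs with a lower member in the gas phase, that member is still the lower in the conductor-like model of toluene in 179, the other one in none, and the call is too close in 12; the pairs counted for the class include this pair.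

On a further pair from this class, carry the difference in the gas phase over unchanged; eight times out of ten the difference in the conductor-like model of toluene lies within 0.4 kcal/mol of that; the ranking is kept in 179 of 191 ranked pairs; a difference changes by 0.2 kcal/mol in the median, a reaction energy on its own shifts by 1.3 kcal/mol: at least twice as much; agreement between the two settings is counted; the accuracy of the continuum model is a separate matter.

The rule holds exactly here: the difference is the same to the tenth at both settings; the ethylthio member stays the lower member, in the gas phase and in the conductor-like model of toluene.

How often such an estimate holds was counted on some computed cases of the class; for further cases it may hold less often.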